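`C[C:3]1(C)[N:5]=[N:4][C:6](C[N+](=O)[O-])(C[N+](=O)[O-])[S:1]1`

Two bonds have to break, C3-N5 and N4-C6, in this reaction: `C[C:3]1(C)[N:5]=[N:4][C:6](C[N+](=O)[O-])(C[N+](=O)[O-])[S:1]1>>C[C:3](C)=[S+:1][C-:6](C[N+](=O)[O-])C[N+](=O)[O-].[N:5]#[N:4]`. As drawn, from left to right, this step is a loss of dinitrogen from a 2,5-dihydro-1,3,4-thiadiazole to a reactive thiocarbonyl ylide, which goes on to a thiirane in the Barton-Kellogg olefination.

The left side is one neutral molecule built on a five-membered ring, whose atoms run S1, C3, N5, N4, C6 and back to S1. N5 and N4 are joined by a double bond. C3 has four neighbours: S1, N5 and the carbons of two methyl groups. C6 also has four neighbours: S1, N4 and the methylene carbons of two nitromethyl groups. Each nitro group is drawn with a positive nitrogen and a negative oxygen.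

The right side is two separate molecules. One is dinitrogen, made up of N5 and N4, and N5-N4 rises to a triple bond. Each of these two nitrogens now has a single neighbour. The other molecule is an open chain with S1 in the middle, bonded to C3 on one side and to C6 on the other. C3-S1 rises to a double bond, and C3 has three neighbours: S1 and the two methyl carbons. C6 also has three neighbours: S1 and the two methylene carbons. S1 carries a formal positive charge and C6 a formal negative charge, and the open molecule is neutral overall. Neither product holds a link between two atoms that were unbonded in the reactant.

The energies are electronic, in the gas phase; the geometries come from B3LYP-D3(BJ)/def2-SVP and stay the same at both levels; a reaction energy is the difference between the separate, relaxed molecules of the two sides. From M06-2X/def2-TZVP to ωB97M-V/def2-TZVP this step's reaction energy goes from 0.5 kcal/mol to 4.0 kcal/mol; the shift is +3.5 kcal/mol. For this class (31 counted steps), the median shift is +3.5 kcal/mol, with eight of ten between +2.2 kcal/mol and +4.1 kcal/mol; among those counted, this step lies inside that span. For a further step in this class, the estimate of the reaction energy at ωB97M-V/def2-TZVP is the value at M06-2X/def2-TZVP plus 3.5 kcal/mol, with a margin of 1.3 kcal/mol (how far the span above reaches from its median); such a margin covers the move from one level to the other and says nothing of the error left at the second. On this step 0.5 kcal/mol plus 3.5 kcal/mol gives 4.0 kcal/mol, which is the value computed at ωB97M-V/def2-TZVP to the tenth.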